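What does the step `Fc1c(F)c(F)c([N:7]=[N+:8]=[N-:1])c(F)c1F.CS(=O)(=O)[C:3]#[N:4]>>CS(=O)(=O)[c:3]1[n:7](-c2c(F)c(F)c(F)c(F)c2F)[n:8][n:1][n:4]1` do, bond by bond, and how high is its barrier?

Two bonds have to form, N7-C3 and N1-N4, and no bond has to break outright. C3-N4 is drawn as the triple bond of the cyano group and N8-N1 as a link of the azide chain; both stay on as links of the new ring. The product holds a five-membered ring of one carbon and four nitrogen atoms. As drawn, from left to right, this step is a 1,3-dipolar cycloaddition of an organic azide to a cyano group. Partner A is `[N-:1]=[N+:8]=[N:7]c1c(F)c(F)c(F)c(F)c1F`, which bears N1, N7 and N8, and partner B is `CS(=O)(=O)[C:3]#[N:4]`, which bears C3 and N4. N7 carries the pentafluorophenyl group, C3 carries the methylsulfonyl group, and N8 stands between N7 and N1. That leaves these questions: how long are the new bonds at the transition state, how far has each come, which partner gives electrons to the other, and where does the energy go?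

At the transition state the optimised structure has N7-C3 at 1.86 Å and N1-N4 at 2.27 Å at the transition state. For comparison, the ring has an N7-C3 distance of 1.35 Å at the product end of the path and an N1-N4 distance of 1.36 Å. Bond orders gauge how far each has come, and charges are IAO charges and bond orders are Wiberg bond orders in the IAO basis, at B3LYP-D3(BJ)/def2-SVP. The two forming bonds show a bond order of 0.43 for N7-C3 at the transition state and a bond order of 0.27 for N1-N4. The two links that stay in the ring show a bond order of 2.49 for C3-N4 and a bond order of 2.24 for N8-N1. Measured against the whole path, N7-C3 stands at 35% of its change in bond order, and N1-N4 stands at 21% of its change in bond order. On average the two forming bonds stand at 28% of their change in bond order, and this is an early transition state. Along the path the bonds change in one stage.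

Which partner gives electrons? Two pairings of frontier orbitals are open, and the gap from the HOMO of partner B to the LUMO of partner A at B3LYP-D3(BJ)/def2-SVP, 7.5 eV, is larger than the gap from the HOMO of partner A to the LUMO of partner B at B3LYP-D3(BJ)/def2-SVP, 5.6 eV. In the calculation, partner A has given up 0.18 e of charge at the transition state, and partner B has taken up 0.18 e of charge at the transition state. Within partner B, the optimised structures have N4 with a charge of -0.14 e at the reactant end of the path and N4 with a charge of -0.27 e at the transition state.

How high is the climb? For the energies, unless something else is named, barriers are counted from the separated molecules and given in electronic energy, in the gas phase, at ωB97M-V/def2-TZVP//B3LYP-D3(BJ)/def2-SVP. The calculation gives a 15.8 kcal/mol barrier at ωB97M-V/def2-TZVP//B3LYP-D3(BJ)/def2-SVP in the gas phase, in electronic energy, above the separated molecules. The step closes with a -36.5 kcal/mol reaction energy at ωB97M-V/def2-TZVP//B3LYP-D3(BJ)/def2-SVP in the gas phase, in electronic energy, between the separate, relaxed molecules of the two sides.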